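What do the drawn structures alone tell us? The dipole `[O-:4][N+:7]#[C:6]C(F)(F)F` carries a trifluoromethyl group on C6, with N7 and O4 in a line behind it. The alkene `[CH2:8]=[C:1](C)C` has two methyl groups on C1 and a bare methylene end at C8. In the product `C[C:1]1(C)[CH2:8][O:4][N:7]=[C:6]1C(F)(F)F` C6-C1 forms and O4-C8 forms, so a ring closes. The reacting atoms form a ring of five atoms at the transition state.

How high would one put the saddle point without a computer? The forecaster reasoned that the trifluoromethyl group should pull down the empty orbital of the dipole. It reasoned that the dialkyl alkene would be a good partner for such a dipole. It thought that the two methyl groups meeting C6 at C1 should offset some of that advantage. For the reaction energy the forecaster argued that two new sigma bonds would replace pi bonds, and that heat should be released in plenty.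

A number needs its convention before it can be read: what follows is electronic energy at ωB97M-V/def2-TZVP on geometries from B3LYP-D3(BJ)/def2-SVP in the gas phase wherever nothing else is named, with each barrier counted from the separated molecules. The saddle point then stands at a barrier in electronic energy above the separated molecules at ωB97M-V/def2-TZVP//B3LYP-D3(BJ)/def2-SVP in the gas phase that comes to 14.9 kcal/mol. On the height of the climb, the blind forecast of 12.0 kcal/mol for the barrier in electronic energy above the separated molecules at ωB97M-V/def2-TZVP//B3LYP-D3(BJ)/def2-SVP in the gas phase lies 2.9 kcal/mol under the calculated value. The other side of the step has a reaction energy of -54.4 kcal/mol in electronic energy between the separate, relaxed molecules of the two sides at ωB97M-V/def2-TZVP//B3LYP-D3(BJ)/def2-SVP in the gas phase. The blind forecast of -44.0 kcal/mol for the reaction energy in electronic energy between the separate, relaxed molecules of the two sides at ωB97M-V/def2-TZVP//B3LYP-D3(BJ)/def2-SVP in the gas phase lies 10.4 kcal/mol over the calculated value.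

Is that barrier the only one to quote? What has to be known next is the kind of energy. As for zero-point energy, going from electronic energy to electronic energy with zero-point energy at B3LYP-D3(BJ)/def2-SVP in the gas phase moves the barrier, counted from the separated molecules, by 0.9 kcal/mol, which counts as about the same. The enthalpy of activation is the difference in heat content between the transition state and its starting point, thermal terms included. For that kind, going from electronic energy to enthalpy at B3LYP-D3(BJ)/def2-SVP in the gas phase moves the barrier, counted from the separated molecules, by 0.4 kcal/mol, which counts as about the same. Free energy is the next kind to ask about, and here the same saddle point shows a barrier in free energy (harmonic, 1 atm) above the separated molecules at ωB97M-V/def2-TZVP//B3LYP-D3(BJ)/def2-SVP in the gas phase that comes to 28.5 kcal/mol. With the other treatment of the low modes comes a barrier in free energy (low modes after Grimme, 1 atm) above the separated molecules at ωB97M-V/def2-TZVP//B3LYP-D3(BJ)/def2-SVP in the gas phase that comes to 28.7 kcal/mol. Changing the standard state leaves a barrier in free energy (harmonic, 1 M) above the separated molecules at ωB97M-V/def2-TZVP//B3LYP-D3(BJ)/def2-SVP in the gas phase that comes to 26.6 kcal/mol.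

From where is all this counted? The two partners can form a complex, which is a second starting point. Taking it as zero, the calculation finds a barrier in electronic energy above the complex of the two partners at ωB97M-V/def2-TZVP//B3LYP-D3(BJ)/def2-SVP in the gas phase that comes to 19.1 kcal/mol.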